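Bonds to settle in `CC(=O)O[C:4]1=[CH:9][CH:1]=[CH:5][C@@H:2]1[SiH3:3]>>CC(=O)O[C@@:4]1([SiH3:3])[CH:9]=[CH:1][CH:5]=[CH:2]1`: Si3-C4 is the new bond, and Si3-C2 breaks. Silicon starts on C2, which also carries one hydrogen, and ends on C4, the ring carbon that bears the acetoxy group. C2 and C4 are directly bonded neighbours in the five-membered ring, so the silyl group only has to pass from one ring atom to the next.

The ring's double bonds have to change places too. C4-C9 drops to a single bond and C9-C1 rises to a double bond; C1-C5 drops to a single bond and C2-C5 rises to a double bond. On the product side, C4 holds both the acetoxy and the silyl group, and C2 is a ring carbon in a double bond with its hydrogen still on it.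

The step drawn here, read from left to right, is a [1,5]-sigmatropic shift of a silyl group around a cyclopentadiene ring.

The saddle point and the minima on both sides were optimised at B3LYP-D3(BJ)/def2-SVP, and each other level here is a single point on those geometries. So, for my later self, the open questions: how high is the barrier at the level that produced the geometries? What do the other two levels give for this saddle point? And how far does each of them sit from the first?

For these notes, energies are given in electronic energy at B3LYP-D3(BJ)/def2-SVP in the gas phase, unless something else is named, and a barrier is counted from the reactant at its lowest located minimum. Start with the level that produced the geometries, where the calculation has a barrier of 16.1 kcal/mol in electronic energy above the reactant at its lowest located minimum at B3LYP-D3(BJ)/def2-SVP in the gas phase. Next comes a barrier of 16.1 kcal/mol in electronic energy above the reactant at its lowest located minimum at B3LYP-D3(BJ)/6-31G(d)//B3LYP-D3(BJ)/def2-SVP in the gas phase. The third level yields a barrier of 13.3 kcal/mol in electronic energy above the reactant at its lowest located minimum at PBE0-D3(BJ)/def2-TZVP//B3LYP-D3(BJ)/def2-SVP in the gas phase.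

Now the two ends of the step, in the same order of levels. The level of the geometries has a reaction energy in electronic energy between the separate, relaxed molecules of the two sides at B3LYP-D3(BJ)/def2-SVP in the gas phase that comes to 7.6 kcal/mol. Next comes a reaction energy in electronic energy between the separate, relaxed molecules of the two sides at B3LYP-D3(BJ)/6-31G(d)//B3LYP-D3(BJ)/def2-SVP in the gas phase that comes to 6.7 kcal/mol. The third level yields a reaction energy in electronic energy between the separate, relaxed molecules of the two sides at PBE0-D3(BJ)/def2-TZVP//B3LYP-D3(BJ)/def2-SVP in the gas phase that comes to 7.4 kcal/mol.

That leaves the barrier differences, which way each one goes and by how much. For the second level, set against B3LYP-D3(BJ)/def2-SVP, B3LYP-D3(BJ)/6-31G(d)//B3LYP-D3(BJ)/def2-SVP moves the barrier, counted from the reactant at its lowest located minimum, by 0.0 kcal/mol, which counts as about the same, both in electronic energy in the gas phase. For the third level, set against B3LYP-D3(BJ)/def2-SVP, PBE0-D3(BJ)/def2-TZVP//B3LYP-D3(BJ)/def2-SVP lowers the barrier, counted from the reactant at its lowest located minimum, by 2.7 kcal/mol, both in electronic energy in the gas phase.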